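Carbonyl groups sit on both ends of the bond that breaks in `C[C:4](=O)[C:3](N)=O.N/[CH:5]=[CH:6]/O>>C[C:4](=O)[C@H:6](O)[C@@H:5](N)[C:3](N)=O`: C4 is a ketone carbon bearing a methyl group, and C3 is an amide carbon bearing an amino group. What is called its class here: steps of two public data sets, computed anew, whose bonds form, break and change in order between the same elements and in the same pattern as this one's. The reactant `C[C:4](=O)[C:3](N)=O` is a keto amide, in which the bond C3-C4 directly links its two carbonyl carbons. The other reactant, `N/[CH:5]=[CH:6]/O`, is an alkene with a double bond between C5 and C6. C5 bears an amino group and one hydrogen, while C6 bears a hydroxy group and one hydrogen. Two bonds form in this step. C3-C5 joins the amide carbon to the alkene carbon bearing the amino group, and C4-C6 joins the ketone carbon to the alkene carbon bearing the hydroxy group. One bond breaks: C3-C4, the link between the two carbonyl carbons. C6-C5 drops to a single bond. At the saddle point, the reacting atoms C3, C4, C6 and C5 form a ring of four atoms. The two molecules give a single product, `C[C:4](=O)[C@H:6](O)[C@@H:5](N)[C:3](N)=O`, which retains every atom of both reactants. It is an open chain in which C5 and C6 now stand between the amide carbon and the ketone carbon. C5 now bears the amide group as well as its amino group, and C6 bears the acetyl group as well as its hydroxy group; each of these two carbons is a stereocentre as drawn. On geometries from B3LYP-D3(BJ)/def2-SVP throughout: electronic energies in the gas phase, with barriers from the separated molecules. This step's barrier is 30.7 kcal/mol at M06-2X/def2-TZVP and 30.2 kcal/mol at ωB97M-V/def2-TZVP: it moves by -0.5 kcal/mol. Of its class 189 steps are computed alike: for them that move has a median of +0.1 kcal/mol, and eight of ten lie between -1.0 kcal/mol and +1.5 kcal/mol: this step lies inside that span. The class's median move, +0.1 kcal/mol, is small: what counts on a next step of this class computed alike is the allowance: the barrier at M06-2X/def2-TZVP with the median added came within 1.4 kcal/mol of the barrier at ωB97M-V/def2-TZVP in eight of ten or more of these steps. This step's own sum, 30.8 kcal/mol, misses its barrier at ωB97M-V/def2-TZVP by 0.6 kcal/mol: within the allowance; with nothing added the two barriers lie 0.5 kcal/mol apart; this step is itself among the 189 steps counted.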